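A: How high is the barrier of this step, and how far does that number differ from one level of theory to the next?

B: Start with the drawing: `[CH:4]#[N+:7][NH-:8].CCC[C:3](C)=[CH2:1]>>CCC[C@:3]1(C)[CH:4]=[N:7][NH:8][CH2:1]1`. On the left, C4 carries one hydrogen and is drawn triply bonded to N7, which bears the formal positive charge. N8, next to it, carries one hydrogen and the formal negative charge. In the other molecule, C1 is a methylene end, while C3 bears a methyl group and a propyl chain. Reading across the arrow, C4-C3 forms, N8-C1 forms, and C3-C1 drops to a single bond. The product is a five-membered ring of C3, C4, N7, N8 and C1, with C4-N7 drawn as a double bond and with the methyl group and the propyl chain both on C3. As drawn, from left to right, this step is a 1,3-dipolar cycloaddition of a nitrile imine to an alkene. At the saddle point, the reacting atoms form a ring of five atoms.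

The saddle point and the minima on both sides were optimised at B3LYP-D3(BJ)/def2-SVP. Both M06-2X/def2-TZVP and ωB97X-D/def2-TZVP are single points on those geometries. Two questions are open: what does each of these levels do to the barrier, and how high is the barrier at each? Unless something else is named, barriers are counted from the separated molecules and given in electronic energy, in the gas phase, at B3LYP-D3(BJ)/def2-SVP.

Take M06-2X/def2-TZVP to begin with. Set against B3LYP-D3(BJ)/def2-SVP, M06-2X/def2-TZVP//B3LYP-D3(BJ)/def2-SVP raises the barrier, counted from the separated molecules, by 4.6 kcal/mol; both barriers are in electronic energy in the gas phase. Now the remaining single-point level. Set against B3LYP-D3(BJ)/def2-SVP, ωB97X-D/def2-TZVP//B3LYP-D3(BJ)/def2-SVP raises the barrier, counted from the separated molecules, by 5.0 kcal/mol; both barriers are in electronic energy in the gas phase.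

Now the barriers themselves. On the geometries optimised at B3LYP-D3(BJ)/def2-SVP, the saddle point's and those of the minima on both sides, the barrier in electronic energy above the separated molecules in the gas phase comes to 8.2 kcal/mol at B3LYP-D3(BJ)/def2-SVP, 12.8 kcal/mol at M06-2X/def2-TZVP and 13.2 kcal/mol at ωB97X-D/def2-TZVP.

That leaves the two ends of the step. For these, the calculation arrives at a -60.3 kcal/mol reaction energy in electronic energy between the separate, relaxed molecules of the two sides at B3LYP-D3(BJ)/def2-SVP in the gas phase. Next comes a -62.6 kcal/mol reaction energy in electronic energy between the separate, relaxed molecules of the two sides at M06-2X/def2-TZVP//B3LYP-D3(BJ)/def2-SVP in the gas phase. Then comes a -63.2 kcal/mol reaction energy in electronic energy between the separate, relaxed molecules of the two sides at ωB97X-D/def2-TZVP//B3LYP-D3(BJ)/def2-SVP in the gas phase.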